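`[CH:7]#[N+:9][CH2-:5].CC(C)OC[C:6]#[CH:8]`

Read the groups at the reacting atoms straight off the drawing: one hydrogen each on C7 and C8, two hydrogens on C5, and an isopropoxymethyl group on C6, in `[CH:7]#[N+:9][CH2-:5].CC(C)OC[C:6]#[CH:8]>>CC(C)OC[C:6]1=[CH:8][CH:7]=[N:9][CH2:5]1`.

As drawn, from left to right, this step is a 1,3-dipolar cycloaddition of a nitrile ylide to an alkyne.

The nitrile ylide `[CH:7]#[N+:9][CH2-:5]` is a chain of three heavy atoms, with C7 as its carbon end and C5 as its methylene end. N9 stands in the middle of the chain and carries the formal positive charge, while C5 carries the formal negative charge. The alkyne `CC(C)OC[C:6]#[CH:8]` has its triple bond between C6 and C8, and C8 is the open end of that triple bond. The product `CC(C)OC[C:6]1=[CH:8][CH:7]=[N:9][CH2:5]1` is a five-membered ring of four carbons and one nitrogen. Two bonds form: C7-C8 joins the carbon end of the ylide to the open end of the alkyne, and C5-C6 joins the methylene end to the substituted alkyne carbon. Both are single bonds as drawn, and C7-C8 links the two double bonds of the ring. No bond breaks as drawn. C6-C8 drops to a double bond, and the carbon-nitrogen triple bond of the ylide appears as a double bond in the ring. The formal charges on N9 and C5 are gone, and the product is drawn neutral.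

For both reaction energies the reactant side's energy is taken off the product side's: a difference between the separate, relaxed molecules of the two sides; everything here is at B3LYP-D3(BJ)/def2-SVP in the gas phase, the geometries and harmonic frequencies too; the class is one in which two molecules become one.

In electronic energy the reaction energy is -94.5 kcal/mol, with zero-point energy -88.1 kcal/mol: this step's correction comes to +6.4 kcal/mol.

The correction is a change in zero-point energy, the energy that every vibration keeps even at absolute zero: where two molecules join, part of their translation and rotation turns into new vibrations, which add to the product side's zero-point energy.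

Over all 22,029 computed steps in which two molecules become one, whatever their class, none larger than 28 non-hydrogen atoms, around a median of +4.5 kcal/mol, four in five of the corrections lie from +3.4 kcal/mol to +5.6 kcal/mol; so a step of no known class is estimated by its electronic reaction energy plus 4.5 kcal/mol, with 1.1 kcal/mol as the margin. That count is mostly of cycloadditions, though, and a whole class of any kind can lie outside its margin.

Within the class, over 296 counted steps, the correction has its median at +5.7 kcal/mol; +5.4 kcal/mol to +6.4 kcal/mol holds four of five; this step's own correction lies at the upper end of that range.

The reaction energy with zero-point energy of a further step of this class is estimated by its electronic reaction energy plus 5.7 kcal/mol, the margin being 0.7 kcal/mol (how far that range reaches from its median); the margins told here describe the correction's spread, not the reaction energy's accuracy.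

For this step the coarser estimate is -90.0 kcal/mol, the computed value -88.1 kcal/mol: 1.9 kcal/mol away, outside the coarser rule's margin of 1.1 kcal/mol.

Worked with the class's median, -94.5 kcal/mol plus 5.7 kcal/mol comes to -88.8 kcal/mol, 0.7 kcal/mol from the computed -88.1 kcal/mol, inside the class's margin of 0.7 kcal/mol; on this step the class's rule is the closer of the two.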